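A: Read the groups off the drawing: `C([N:9]1[C@@H](C[C@@](CNC(=O)OC(C)(C)C)(C1)O)C(=O)NC(C)(C)C)C(C)C.[CH3:8][Br:1]>>CC(C)C[N@@+:9]1([CH3:8])C[C@](O)(CNC(=O)OC(C)(C)C)C[C@H]1C(=O)NC(C)(C)C.[Br-:1]`. The substrate has a five-membered ring. N9 is a ring atom and bears an isobutyl group. One ring neighbour of N9 is a methylene, and the ring carbon beyond it bears a hydroxyl group and a carbamate side chain. The other ring neighbour of N9 bears a tert-butyl amide group. C8 carries three hydrogens and Br1.

B: Which bonds change?

A: N9-C8 forms and C8-Br1 breaks. In the product N9 bears four carbons and a formal positive charge, and Br1 is a bromide ion.

A: In kind, the step is a substitution of halide by a tertiary amine.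

B: How close do N9 and C8 come, with those groups beside N9, and how high is the climb? Begin with the bond that breaks. What length does C8-Br1 have in the reactant?

A: The computation gives C8-Br1 measuring 1.94 Å at the path's reactant end.

B: And the two reacting bonds at the transition state?

A: The optimised structure has lengths of 2.03 Å for N9-C8 and 2.40 Å for C8-Br1 at the transition state.

B: One convention: Wiberg bond orders and charges come from GFN2-xTB. How do the two bonds stand in those terms?

A: We find N9-C8 with a bond order of 0.33 at the transition state and C8-Br1 with a bond order of 0.62.

B: What angle do the three reacting atoms make there?

A: The geometry places N9-C8-Br1 at 171° in the transition state.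

B: Which partner gives up charge, and which takes it up?

A: In the calculation, the substrate has given up charge at the transition state, and the bromomethane has taken up charge at the saddle point.

B: What length does the new bond have in the product?

A: Here we find N9-C8 of length 1.49 Å at the product end.

B: That leaves the height of the step. What stands behind the energy?

A: Both geometries and energies stem from OrbMol v2 (a neural network potential).

A: Here the zero is the complex of both partners, in gas-phase electronic energy, unless noted.

B: And the height itself?

A: For this step, the computation returns a barrier that comes to 27.6 kcal/mol. The barrier comes from one initial conformer. The potential aims to copy ωB97M-V with def2-TZVPD.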